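`CC(=O)[N-:4][N+:7](C)=[CH2:6].CC(=O)[C:1]#[CH:3]`

C6-C3 and N4-C1 are the bonds to look for in `CC(=O)[N-:4][N+:7](C)=[CH2:6].CC(=O)[C:1]#[CH:3]>>CC(=O)[N:4]1[N:7](C)[CH2:6][CH:3]=[C:1]1C(C)=O`. The step drawn here, read from left to right, is a 1,3-dipolar cycloaddition of an azomethine imine to an alkyne. Notes on the drawing: C6-C3 and N4-C1 are both new on the product side, and no bond breaks as drawn. C6-N7 drops to a single bond. C3-C1, a triple bond in the alkyne, stands as a double bond in the product.

Left side, first molecule: `[CH2:6]=[N+:7](C)[N-:4]C(C)=O`, the azomethine imine. N4 carries the formal minus charge and an acetyl group. N7 carries the formal plus charge and a methyl group. C6 is a methylene end with two hydrogens.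

Left side, second molecule: `[CH:3]#[C:1]C(C)=O`, the alkyne. C1 bears an acetyl group, and C3 bears one hydrogen.

Right side: `CC(=O)[C:1]1=[CH:3][CH2:6][N:7](C)[N:4]1C(C)=O`, one neutral molecule with a five-membered ring, running N4, N7, C6, C3, C1. Each new bond links the two molecules: C6-C3 joins the methylene carbon to the hydrogen-bearing alkyne carbon, and N4-C1 joins two atoms that each bear an acetyl group. In the product, N4 is a ring nitrogen with three bonds and C1 is a ring alkene carbon.

Electronic energies in the gas phase are used throughout; reaction energies are differences between the separate, relaxed molecules of the two sides; one set of geometries, optimised at B3LYP-D3(BJ)/def2-SVP, serves both levels. At B3LYP/def2-SVP this step's reaction energy is -58.8 kcal/mol; at B3LYP-D3(BJ)/def2-SVP it is -67.4 kcal/mol: the reaction energy shifts by -8.6 kcal/mol. In this class, with 137 steps counted, the shift has its median at -7.9 kcal/mol; -9.4 kcal/mol to -6.8 kcal/mol holds eight of ten; among those counted, this step lies inside that span. As to a further step of the class, its reaction energy at B3LYP/def2-SVP less 7.9 kcal/mol stands for the one at B3LYP-D3(BJ)/def2-SVP; 1.5 kcal/mol is the margin, as far as that span reaches from the median; such a margin covers the move from one level to the other and says nothing of the error left at the second. Applied to this step, the rule turns -58.8 kcal/mol into -66.7 kcal/mol (less 7.9 kcal/mol); at B3LYP-D3(BJ)/def2-SVP the calculation gives -67.4 kcal/mol, 0.7 kcal/mol away, inside the margin.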